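`C/[CH:11]=[CH:12]\N.N[CH2:8][CH:5]=O>>C[C@H:11]([C@H:12](N)[CH:5]=O)[CH2:8]N` is the first reaction, and `[H]/N=C/[C:7]1([CH3:9])O[CH2:3]1.[NH:2]=[CH2:14]>>[H]/N=C/[C:7](O[CH2:3][CH2:14][NH2:2])=[CH2:9]` is the second.

The first reaction begins with an enamine. Drawn with labels it is `C/[CH:11]=[CH:12]\N`: a double bond joins C11 to C12, C11 carries a methyl group and C12 carries an amino group. Its partner, `N[CH2:8][CH:5]=O`, is an aldehyde: C5 is the aldehyde carbon, doubly bonded to oxygen, and C8 is a methylene carbon bearing another amino group. Four bonds change. C8-C11 forms and C5-C12 forms, while C8-C5 breaks; C12-C11 drops to a single bond. In words, the carbon-carbon single bond of the aldehyde is cut and its two ends add across the double bond of the enamine: the methylene end goes to C11 and the aldehyde end goes to C12. The reacting atoms C8, C5, C12 and C11 form a ring of four atoms at the transition state. The product, `C[C@H:11]([C@H:12](N)[CH:5]=O)[CH2:8]N`, is an open chain with a branch. C11 now bears the methyl group and an aminomethyl branch, and C12 bears its amino group and the aldehyde group. C11 and C12 are both drawn as stereocentres in the product. The aldehyde group stays whole, and each amino group stays on its carbon. Every hydrogen stays on its atom: hydrogens sit on the methyl group, on the amino groups and on C5, C8, C11 and C12 at both ends of the arrow. The level is ωB97M-V/def2-TZVP on geometries from B3LYP-D3(BJ)/def2-SVP in the gas phase throughout; each barrier is counted from the separated molecules. Zero-point and thermal terms come from a frequency calculation at B3LYP-D3(BJ)/def2-SVP, at 298.15 K. From electronic energy to free energy, the first reaction's barrier in kcal/mol reads 63.1 (electronic energy), 64.1 (zero-point energy added), 63.3 (enthalpy), 77.1 (free energy, harmonic, 1 atm), 75.3 (free energy, low modes after Grimme, 1 M).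

The second reaction begins with a ring. Drawn with labels, `[H]/N=C/[C:7]1([CH3:9])O[CH2:3]1` is an epoxide: a three-membered ring of C7, C3 and an oxygen atom. C3 is a ring methylene carbon. C7 carries two groups besides its ring bonds: a methyl group, C9, with one of its hydrogens named H9, and an imine group, a carbon doubly bonded to a nitrogen that bears a hydrogen. Its partner, `[NH:2]=[CH2:14]`, is an imine as well, with C14 doubly bonded to N2. Six bonds change. C3-C14 forms and N2-H9 forms, while C3-C7 breaks and C9-H9 breaks. C7-C9 rises to a double bond and C14-N2 drops to a single bond. In words, the epoxide opens at its carbon-carbon bond, C3 bonds to C14, and H9 passes from the methyl carbon to N2. The reacting atoms C3, C14, N2, H9, C9 and C7 form a ring of six atoms at the transition state. The product, `[H]/N=C/[C:7](O[CH2:3][CH2:14][NH2:2])=[CH2:9]`, is an open chain in which the oxygen, still bonded to C3 and to C7, links two parts. An amino group at N2 stands at one end, beyond C14 and C3, and C7 bears the methylene end C9 and the untouched imine group. Where the start has a ring and a methyl group, the end has an open chain with a carbon-carbon double bond. The second reaction's barrier in kcal/mol: electronic energy 64.1; with zero-point energy 63.2; enthalpy 62.2; free energy (harmonic, 1 atm) 75.0; free energy (low modes after Grimme, 1 M) 73.3. At 298.15 K a move of the standard state from 1 atm to 1 M takes 1.9 kcal/mol (RT ln 24.46) off both free-energy barriers: two molecules become one saddle point in each reaction. What is left of the last step once the standard state is set aside, about +0.2 in the first reaction and about +0.2 kcal/mol in the second, is the low modes' treatment after Grimme.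

Both drawings hold nitrogen and oxygen, and in each a carbon-carbon bond breaks and a new carbon-carbon bond forms. A ring stands among the starting structures of the second reaction alone, and it opens; the first reaction has open chains throughout. The ring at the transition state holds four carbon atoms in the first reaction and six atoms in the second, among them a nitrogen and a hydrogen. A hydrogen moves from carbon to nitrogen in the second reaction, while in the first every hydrogen stays where it is drawn. Set side by side, one or more of the bonds that form or break in the second reaction end at a hydrogen atom, in the first reaction none does; both start from two molecules and end as one; the two are paired because their electronic barriers lie within 5.0 kcal/mol, their heavy atoms within three, they share no molecule and are not of one class. In electronic energy the two barriers lie within 1.0 kcal/mol of each other; in free energy (low modes after Grimme, 1 M) the first reaction's is the higher by 2.0 kcal/mol. Step by step, the first reaction's barrier less the second's changes by +1.9 with zero-point energy, by +0.2 on the way to enthalpy, by +1.0 on the way to free energy and by -0.1 kcal/mol in the last step: together +3.0 kcal/mol, from -1.0 kcal/mol in electronic energy to +2.0 kcal/mol in free energy (low modes after Grimme, 1 M); a plus raises the first reaction's barrier against the second's. The largest of the four parts is that of zero-point energy; that step leads in 57 of every 100 pairs of this kind (a hydrogen at the changing bonds in one reaction alone; both from two molecules to one) chosen as this one is, computed alike, in which one step leads at all. Zero-point energy shifts the second reaction's barrier by -0.9 and the first reaction's by +1.0 kcal/mol; the lower of the two steps is the second reaction's. The bond that breaks at a hydrogen in the second reaction, C9-H9, sits in the methyl group on the ring carbon C7. Before anything changes the first reaction has twelve bonds to hydrogen as drawn, the second ten. The first reaction has twelve modes above 2,500 cm-1 in the two separate molecules and twelve at the saddle point; the second has ten and nine; in both the first count equals the number of bonds to hydrogen atoms; the second reaction has one such mode fewer at its saddle point and one bond to hydrogen that breaks, C9-H9; the first reaction has none fewer and none that breaks. The first reaction's zero-point step has +0.3 from the modes above 2,500 cm-1 and +0.7 kcal/mol from all other modes together, the second's -3.9 and +3.0 kcal/mol: the part of the modes above 2,500 cm-1 is the lower in the second reaction. The zero-point step is the lower where a hydrogen is among the atoms whose bonds form or break, as in 67 of 100 pairs of this kind; here every pair of the kind is counted, whichever step leads, and only the two zero-point steps are compared. In the second reaction one stretch of a bond to hydrogen, a mode above 2,500 cm-1, is there in the two separate molecules and not at the saddle point: that of the bond that breaks; its zero-point energy comes off the barrier; the modes above 2,500 cm-1 put 4.2 kcal/mol between the two zero-point steps, and all other modes together close 2.3 kcal/mol of that gap again.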